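In `C[C:4](=[O:7])/[CH:2]=[CH:6]\[O:1][C:5](=O)C1OCCO1>>C/[C:4]([O:7][C:5](=O)C1OCCO1)=[CH:2]/[CH:6]=[O:1]`, the ketone carbon C4 bears a methyl group and the carbonyl oxygen O7, and C6 bears a hydrogen and the ester oxygen O1. As drawn, from left to right, this step is a 1,5-shift of an acyl group between the two oxygens of an enol ester of a 1,3-dicarbonyl compound. C4 and C6 are linked through C2, a carbon with one hydrogen, and the drawing puts C4 and O1 cis across the double bond between C2 and C6. The acyl carbon C5 is bonded to O1. It has its own carbonyl oxygen and, as its other neighbour, a carbon of a five-membered ring; that ring carbon is bonded to both ring oxygens. In the step, the new bond O7-C5 forms and O1-C5 breaks. O7-C4 drops to a single bond and C4-C2 rises to a double bond; C2-C6 drops to a single bond and C6-O1 rises to a double bond. The product has an aldehyde at C6, and C4 bears the acyl group through O7, with O7 and C6 cis across C4-C2. Geometries from B3LYP-D3(BJ)/def2-SVP; on them electronic energies in the gas phase, barriers from the reactant at its lowest located minimum. The barrier of this step: 16.4 kcal/mol at B3LYP/def2-SVP; 16.0 kcal/mol at B3LYP-D3(BJ)/def2-SVP; the move, -0.4 kcal/mol. Among the 246 steps of its class computed alike the median move is -0.2 kcal/mol; between -1.8 kcal/mol and +0.3 kcal/mol lie eight of ten: this step lies inside that span. In the median the class hardly moves, by -0.2 kcal/mol: what matters is the allowance; for a next step computed alike expect the barrier at B3LYP-D3(BJ)/def2-SVP within 1.6 kcal/mol of its barrier at B3LYP/def2-SVP plus the class's median: eight of ten or more of the counted steps lay inside. Left as it stands, this step's 16.4 kcal/mol at B3LYP/def2-SVP lies 0.4 kcal/mol from its barrier at B3LYP-D3(BJ)/def2-SVP; the class's median added gives a sum of 16.2 kcal/mol, 0.2 kcal/mol away: within the allowance. This step is one of the 246 steps counted.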